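Question: how high is the barrier of the step `[N-:1]=[N+:7]=[O:5].Fc1c(F)c(F)c([C:2]#[CH:6])c(F)c1F>>Fc1c(F)c(F)c(-[c:2]2[n:1][n:7][o:5][cH:6]2)c(F)c1F`, and what does the word barrier stand for in this case?

Answer: two bonds have to be made, O5-C6 and N1-C2, and none is drawn as broken. O5-N7, N7-N1 and C6-C2 stay as links between the same atoms. The two new bonds close C2, N1, N7, O5 and C6 into a five-membered ring, and C2 keeps the benzene ring with its five fluorine atoms. The step drawn here, read from left to right, is a 1,3-dipolar cycloaddition of nitrous oxide to an alkyne.

One saddle point lies between these two ends. Which kind of energy is quoted for it? From which starting point is it counted? How far apart do the resulting numbers lie?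

The answer needs a convention: here the level is ωB97M-V/def2-TZVP//B3LYP-D3(BJ)/def2-SVP in the gas phase, energies are told in electronic energy and a barrier is measured from the separated molecules, save where something else is named. The climb to the saddle point comes out as a 29.7 kcal/mol barrier above the separated molecules, in electronic energy at ωB97M-V/def2-TZVP//B3LYP-D3(BJ)/def2-SVP in the gas phase.

Now the kinds of energy, one after the other. The zero-point term brings a 30.3 kcal/mol barrier above the separated molecules, in electronic energy with zero-point energy at ωB97M-V/def2-TZVP//B3LYP-D3(BJ)/def2-SVP in the gas phase. Enthalpy stands at a 29.7 kcal/mol barrier above the separated molecules, in enthalpy at ωB97M-V/def2-TZVP//B3LYP-D3(BJ)/def2-SVP in the gas phase. The free energy of activation is the difference in free energy between the transition state and the starting state, at a given temperature and standard state. Free energy comes out with a 40.5 kcal/mol barrier above the separated molecules, in free energy (harmonic, 1 atm) at ωB97M-V/def2-TZVP//B3LYP-D3(BJ)/def2-SVP in the gas phase. Grimme's treatment of the low modes gives a 41.2 kcal/mol barrier above the separated molecules, in free energy (low modes after Grimme, 1 atm) at ωB97M-V/def2-TZVP//B3LYP-D3(BJ)/def2-SVP in the gas phase. A change of standard state leads to a 38.6 kcal/mol barrier above the separated molecules, in free energy (harmonic, 1 M) at ωB97M-V/def2-TZVP//B3LYP-D3(BJ)/def2-SVP in the gas phase. The same change with Grimme's low modes leads to a 39.4 kcal/mol barrier above the separated molecules, in free energy (low modes after Grimme, 1 M) at ωB97M-V/def2-TZVP//B3LYP-D3(BJ)/def2-SVP in the gas phase.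

Next, the starting point of the count. The two partners can also start from the complex that they form, the minimum at the reactant end of the path. Counted from the complex of the two partners the barrier in electronic energy at B3LYP-D3(BJ)/def2-SVP in the gas phase is 4.3 kcal/mol higher than counted from the separated molecules. The depth of the complex is no sharp number here: in a double-zeta basis close partners borrow each other's basis functions, and that lowers both the complex and the transition state by a few kcal/mol against the separated molecules. And with the energies used so far, how high is the saddle point above that complex? The calculation has a 32.7 kcal/mol barrier above the complex of the two partners, in electronic energy at ωB97M-V/def2-TZVP//B3LYP-D3(BJ)/def2-SVP in the gas phase. Free energy on the same zero brings a 35.6 kcal/mol barrier above the complex of the two partners, in free energy (harmonic, 1 atm) at ωB97M-V/def2-TZVP//B3LYP-D3(BJ)/def2-SVP in the gas phase.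

Where does the step lead? The geometry level shows a reaction energy of -38.9 kcal/mol between the minima at the two ends of the path, in electronic energy at B3LYP-D3(BJ)/def2-SVP in the gas phase. The path ends with a reaction energy of -40.6 kcal/mol between the minima at the two ends of the path, in electronic energy at ωB97M-V/def2-TZVP//B3LYP-D3(BJ)/def2-SVP in the gas phase.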